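Which number should I call the barrier for this nitrone and this alkyne, and how high is it?

Start with the drawing: `C/[N+:8]([O-:1])=[CH:7]/C1CC1.N#CC[C:6]#[CH:3]>>C[N:8]1[O:1][C:6](CC#N)=[CH:3][C@@H:7]1C1CC1`. C7 carries a cyclopropyl ring and a hydrogen, and its neighbour N8 carries a methyl group and O1. On the alkyne, C3 is the terminal carbon with its hydrogen, and C6 carries the cyanomethyl group. Two bonds form, C7-C3 and O1-C6, and a five-membered ring closes through N8, O1, C6, C3 and C7. C7-N8 drops to a single bond.

The step drawn here, read from left to right, is a 1,3-dipolar cycloaddition of a nitrone to an alkyne.

From the structures one would expect the cyclopropyl group on C7 to raise the barrier a little. The cyano group should act only inductively from one carbon away, and that should make the alkyne a marginally better acceptor. The forecaster judged a terminal alkyne a less reactive partner than an activated alkene, so the barrier should lie somewhat above that of such alkenes. The forecaster reasoned that exchanging a carbon-carbon triple bond and a carbon-nitrogen double bond for two new single bonds and a ring double bond would make the step exothermic. It expected the loss of the nitrone's own stabilisation to temper that gain.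

Turning to the energies, here the level is ωB97M-V/def2-TZVP//B3LYP-D3(BJ)/def2-SVP in the gas phase, energies are told in electronic energy and a barrier is measured from the separated molecules, save where something else is named. On that convention the step has a barrier that comes to 9.9 kcal/mol above the separated molecules, in electronic energy at ωB97M-V/def2-TZVP//B3LYP-D3(BJ)/def2-SVP in the gas phase. The blind forecast of 16.0 kcal/mol for the barrier in electronic energy above the separated molecules at ωB97M-V/def2-TZVP//B3LYP-D3(BJ)/def2-SVP in the gas phase came out 6.1 kcal/mol too high.

Now go through the other kinds of energy, one at a time. With the zero-point term included, the step has a barrier that comes to 10.9 kcal/mol above the separated molecules, in electronic energy with zero-point energy at ωB97M-V/def2-TZVP//B3LYP-D3(BJ)/def2-SVP in the gas phase. Enthalpy comes next, as a barrier that comes to 10.4 kcal/mol above the separated molecules, in enthalpy at ωB97M-V/def2-TZVP//B3LYP-D3(BJ)/def2-SVP in the gas phase. The free energy appears as a barrier that comes to 23.9 kcal/mol above the separated molecules, in free energy (harmonic, 1 atm) at ωB97M-V/def2-TZVP//B3LYP-D3(BJ)/def2-SVP in the gas phase. Treating the low modes after Grimme gives a barrier that comes to 24.3 kcal/mol above the separated molecules, in free energy (low modes after Grimme, 1 atm) at ωB97M-V/def2-TZVP//B3LYP-D3(BJ)/def2-SVP in the gas phase.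

The standard state of a free energy for dissolved molecules is the reference concentration at which every species is counted, unit molarity in place of a standard pressure. On the molar standard state, the harmonic free energy shows a barrier that comes to 22.0 kcal/mol above the separated molecules, in free energy (harmonic, 1 M) at ωB97M-V/def2-TZVP//B3LYP-D3(BJ)/def2-SVP in the gas phase. The Grimme treatment on that standard state shows a barrier that comes to 22.4 kcal/mol above the separated molecules, in free energy (low modes after Grimme, 1 M) at ωB97M-V/def2-TZVP//B3LYP-D3(BJ)/def2-SVP in the gas phase.

Now for where the step leads. The path ends with a -45.4 kcal/mol reaction energy between the minima at the two ends of the path, in electronic energy at ωB97M-V/def2-TZVP//B3LYP-D3(BJ)/def2-SVP in the gas phase. That path also carries a -41.3 kcal/mol reaction energy between the minima at the two ends of the path, in electronic energy at B3LYP-D3(BJ)/def2-SVP in the gas phase. The two sides have a -54.1 kcal/mol reaction energy between the separate, relaxed molecules of the two sides, in electronic energy at ωB97M-V/def2-TZVP//B3LYP-D3(BJ)/def2-SVP in the gas phase. The blind forecast of -35.0 kcal/mol for the reaction energy in electronic energy between the separate, relaxed molecules of the two sides at ωB97M-V/def2-TZVP//B3LYP-D3(BJ)/def2-SVP in the gas phase came out 19.1 kcal/mol too high.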